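The question is what happens at the labelled atoms of this fluorinated cation, and how high the barrier of the step stands. The groups on and next to the reacting atoms can be read off the reaction as drawn, `F/[C:3]([CH+][CH:1]=[CH2:4])=[CH:7]\F>>F[C:3]1=C[CH+:1][CH2:4][C@@H:7]1F`. The step drawn here, read from left to right, is a 4 pi electrocyclic ring closure of a pentadienyl cation.

The reactant is an open chain of five carbon atoms, running C4, C1, an unlabelled central carbon, C3, C7. The central carbon bears one hydrogen and the formal positive charge. On each side of it stands one double bond: C4-C1 on one side, C3-C7 on the other. C4 is a methylene end and carries two hydrogens and no other group. C1, its neighbour, bears one hydrogen. C7, the other end of the chain, bears one fluorine and one hydrogen. C3, its neighbour, bears the other fluorine and no hydrogen. The two fluorine atoms therefore stand on the two carbons of the same double bond, and one of them sits directly on a chain end.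

The two chain ends, C4 and C7, are the atoms that join: C4-C7 forms. C4-C1 drops to a single bond, and C3-C7 drops to a single bond. The product, `F[C:3]1=C[CH+:1][CH2:4][C@@H:7]1F`, is a five-membered carbon ring closed by the new bond. In it C4 is a ring methylene, and C7 is a stereocentre that bears its fluorine and hydrogen. C3 carries its fluorine and is drawn with a double bond to the central carbon, and the formal positive charge is drawn on C1.

Barriers from the reactant at its lowest located minimum, in electronic energy, in the gas phase, on geometries optimised at B3LYP-D3(BJ)/def2-SVP. This step's barrier is 15.7 kcal/mol at B3LYP/def2-SVP and 14.1 kcal/mol at B3LYP-D3(BJ)/def2-SVP: it moves by -1.6 kcal/mol. In its class, 188 steps computed alike, the same change comes to -1.3 kcal/mol in the median and to between -2.4 kcal/mol and -0.2 kcal/mol in eight of ten: this step lies inside that span. What to allow for on a next step of this class computed alike: 1.1 kcal/mol around the barrier at B3LYP/def2-SVP with the class's median added, as in eight of ten or more of these steps. For this step too the sum came within the allowance: 14.4 kcal/mol, 0.3 kcal/mol from its barrier at B3LYP-D3(BJ)/def2-SVP; taken as it is, the barrier at B3LYP/def2-SVP misses that at B3LYP-D3(BJ)/def2-SVP by 1.6 kcal/mol; this step is one of the 188 steps counted.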